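Start with what the forecaster could see, and what it could not. It had the two drawn structures, the list of bonds that change, the level of theory and the medium. It had no energy, no length and no bond order from the calculation. You are in the same position for the next few minutes, so look at the drawing with me.

The reactant is `N/C=[CH:8]\[C:7]([OH:6])=[CH2:4]`. C7 carries the hydroxyl oxygen O6 and is joined to two carbons: the terminal methylene C4 and the vinylic carbon C8, which continues into the double bond that bears the amino group. The product is `[H]/[O+:6]=[C-:7]\[CH2:4]/[CH:8]=C\N`. What has moved? C7-C8 breaks and C8-C4 forms, so the aminovinyl group shifts from C7 to the neighbouring carbon. C7 is left with O6 and C4 as its only partners, drawn with a formal negative charge next to a positively charged oxygen. At the transition state C4, C7 and C8 form a three-membered ring, and O6 stands outside it.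

How did the forecaster get from there to its guesses? The forecaster reasoned that the shift turns a conjugated system into a divalent carbon centre, and it reasoned that this should cost a great deal of energy. It thought that only lone pair donation from the hydroxyl oxygen into C7 would pay some of this back. The forecaster argued that the vinylic migrating carbon could bridge the two carbons through its pi orbital, which should ease the passage compared with a saturated migrating group. The barrier was expected to stand only a little above the energy of the product. From so costly a step the forecaster inferred that the saddle point should lie past the midpoint and look like the product. The old bond was expected to be largely broken there, and the new bond should be advanced yet still short of its final length.

Now the calculation, one item at a time. Take the geometry of the three-membered ring to begin with. For the new bond the optimised saddle point has C8-C4 at 1.81 Å at the transition state, against C8-C4 at 1.52 Å at the product end of the path. The blind forecast of 1.85 Å for C8-C4 at the transition state is 0.04 Å longer than the calculated value and counts as a hit. And the bond that has to go? It starts as C7-C8 at 1.46 Å at the reactant end of the path, and the saddle point shows C7-C8 at 1.56 Å at the transition state. On this second distance, the forecast of 2.05 Å for C7-C8 is 0.49 Å longer than the calculated value.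

How high is the climb? You need the convention here: barriers are counted from the minimum at the reactant end of the path; unless something else is named they are given in electronic energy, in the gas phase, at B3LYP-D3(BJ)/def2-SVP. The computed path leads over a barrier in electronic energy above the minimum at the reactant end of the path at B3LYP-D3(BJ)/def2-SVP in the gas phase that comes to 69.3 kcal/mol. The blind forecast of 62.0 kcal/mol for the barrier in electronic energy above the minimum at the reactant end of the path at B3LYP-D3(BJ)/def2-SVP in the gas phase lies 7.3 kcal/mol under the calculated value.

That leaves the question of where on the path the saddle point stands. A word on terms: by bond order is meant the Wiberg bond order in the IAO basis, by charge the IAO charge. In the calculation C8-C4 stands at 56% of its change in bond order at the transition state, while C7-C8 stands at 26% of its change in bond order. Across the pair, on average the two forming and breaking bonds stand at 41% of their change in bond order. As for the look of the transition state, the blind forecast that the transition state would be late does not hold: the saddle point is central.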